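`CC/[C:5](C)=[S+:8]/[O-:9].FC(F)(F)[C:2]#[CH:6]`

C5 of the sulfine carries a methyl group in both members, together with the group that varies. That group is ethyl in `CC/C(C)=[S+]/[O-]`. In the other member it is a five-membered dioxolane ring attached through the carbon between its two oxygens. The partner in both members is `[CH:6]#[C:2]C(F)(F)F`, whose inner alkyne carbon C2 bears the trifluoromethyl group and whose terminal carbon C6 bears hydrogen. For the ethyl member the reaction reads `CC/[C:5](C)=[S+:8]/[O-:9].FC(F)(F)[C:2]#[CH:6]>>CC[C@:5]1(C)[S:8][O:9][CH:6]=[C:2]1C(F)(F)F`. For the other member it reads `C/[C:5](C1OCCO1)=[S+:8]\[O-:9].FC(F)(F)[C:2]#[CH:6]>>C[C@@:5]1(C2OCCO2)[S:8][O:9][CH:6]=[C:2]1C(F)(F)F`. C5-C2 forms and O9-C6 forms, and a five-membered ring closes through S8. The varied group sits directly on C5, an atom that gains a bond.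

The forecaster reasoned that a branched ring on C5 would stand in the way of the approach to C2 and its trifluoromethyl group. It thought that an ethyl chain could rotate away. The forecaster expected the electron-poor alkyne to respond mainly to how electron-rich the sulfine would be at carbon. Ethyl should act as a donor that raises the filled orbital of the sulfine. The two ring oxygens should draw electron density from C5 and lower that orbital. The forecaster concluded that the ethyl member would have the lower barrier and gave an estimate of the gap.

Energies are given in electronic energy at ωB97M-V/def2-TZVP//B3LYP-D3(BJ)/def2-SVP in the gas phase, unless something else is named, and a barrier is counted from the separated molecules. The blind forecast that the ethyl member would have the lower barrier holds: the barrier in electronic energy above the separated molecules at ωB97M-V/def2-TZVP//B3LYP-D3(BJ)/def2-SVP in the gas phase for the ethyl member, 18.6 kcal/mol, is lower than that for the 1,3-dioxolan-2-yl member, 19.8 kcal/mol. On the size of the gap, the blind forecast of 2.0 kcal/mol for the gap by which the ethyl member would lie below the other, both barriers taken in electronic energy above the separated molecules at ωB97M-V/def2-TZVP//B3LYP-D3(BJ)/def2-SVP in the gas phase, came out 0.8 kcal/mol too large, which counts as a hit. In the calculation, the barrier in electronic energy above the separated molecules at ωB97M-V/def2-TZVP//B3LYP-D3(BJ)/def2-SVP in the gas phase of the ethyl member lies 1.2 kcal/mol below that of the 1,3-dioxolan-2-yl member.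

Attention now turns to the transition states. Bond orders are Wiberg bond orders in the IAO basis, at B3LYP-D3(BJ)/def2-SVP. The varied group stands on C5. The bond to ask about now is C5-C2, and then O9-C6 at the other end of the forming ring. Across the pair, the two members are about the same in the mean share of their change in bond order that the two forming bonds have made, the share of its change in bond order that C5-C2 has made and the share of its change in bond order that O9-C6 has made, all at the transition state. The transition state is early in both members. At the transition state of the 1,3-dioxolan-2-yl member, O9-C6 and C5-C2 are about equally far along.

How evenly do the two bonds change in each member? The synchronicity at the transition state of the ethyl member, 0.88, is smaller than that at the transition state of the 1,3-dioxolan-2-yl member, 0.94.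

The step ends at the ring closed through S8 in each member. For these two ends, the reaction energy in electronic energy between the separate, relaxed molecules of the two sides at ωB97M-V/def2-TZVP//B3LYP-D3(BJ)/def2-SVP in the gas phase for the 1,3-dioxolan-2-yl member, -60.2 kcal/mol, is lower than that for the ethyl member, -56.6 kcal/mol.

One further pair of barriers closes the comparison. The barrier in electronic energy above the separated molecules at B3LYP-D3(BJ)/def2-SVP in the gas phase for the ethyl member, 7.5 kcal/mol, is lower than that for the 1,3-dioxolan-2-yl member, 8.7 kcal/mol.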